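Which bonds does the step `C[C@@:1]1(c2ccc([N+](=O)[O-])cc2)[CH2:3][C:7](=O)[O:6]1>>C[C:1](c1ccc([N+](=O)[O-])cc1)=[O:6].O=[C:7]=[CH2:3]` make and break, and what correction belongs to its reaction energy?

The step drawn here, read from left to right, is a [2+2] cycloreversion of a beta-lactone to a ketene and a carbonyl compound.

C3-C1 and O6-C7 are the two bonds that break. C3-C7 rises to a double bond, and C1-O6 rises to a double bond; each of these atom pairs is already joined in the reactant. The reactant `C[C@@:1]1(c2ccc([N+](=O)[O-])cc2)[CH2:3][C:7](=O)[O:6]1` is one molecule with a four-membered ring of three carbons and one oxygen, and the two bonds that break are opposite edges of that ring. The product side holds two molecules. One is the ketone `C[C:1](=[O:6])c1ccc([N+](=O)[O-])cc1`, which takes C1 and O6; the other is the ketene `[CH2:3]=[C:7]=O`, which takes C3 and C7. In the lactone, C1 is a stereocentre bearing a methyl group and a phenyl ring with a nitro group para to C1. In the ketone, C1 is the carbonyl carbon and no stereocentre. C3 is a methylene carbon in the ring, and its two hydrogens end up on the terminal carbon of the ketene. C7 is the carbonyl carbon of the lactone, and its exocyclic oxygen becomes the oxygen of the ketene, where C7 carries two double bonds. O6 is the ring oxygen of the lactone and becomes the carbonyl oxygen of the ketone.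

In this class one molecule becomes two; a reaction energy here is the product side's energy less the reactant side's, taken between the separate, relaxed molecules of the two sides; everything here is at B3LYP-D3(BJ)/def2-SVP in the gas phase, the geometries and harmonic frequencies too; free energies are for ideal gases at 298.15 K, each species at 1 atm. A correction of -17.0 kcal/mol leads from this step's reaction energy of 26.2 kcal/mol in electronic energy to 9.2 kcal/mol in free energy. By itself the entropy term is -13.4 kcal/mol: each of the two products has translation and rotation of its own, where the one reactant had a single share; beside the entropy term stands -3.6 kcal/mol of zero-point energy and thermal enthalpy. For the 8,144 computed steps of whatever class in which one molecule becomes two, the largest with 24 non-hydrogen atoms, the median correction is -15.1 kcal/mol, four in five from -17.1 kcal/mol to -13.3 kcal/mol; where no class is known, take 15.1 kcal/mol off the electronic reaction energy and keep a margin of 2.0 kcal/mol. The margin is too narrow for some kinds of splitting, though, which take off about 18 kcal/mol. Set apart as this class, 167 counted steps show a median correction of -17.5 kcal/mol, with -18.4 kcal/mol to -16.9 kcal/mol for four in five; the step told here stands inside that range. On a further step of the class the estimate of the reaction energy in free energy is its electronic reaction energy less 17.5 kcal/mol, give or take 0.9 kcal/mol (how far that range reaches from its median); it is the correction's spread that the margin measures: how accurate the reaction energy is at this level is another matter. On this step, by the count of molecules alone, 26.2 kcal/mol less 15.1 kcal/mol gives 11.1 kcal/mol, 1.9 kcal/mol from the computed 9.2 kcal/mol: inside the count's margin of 2.0 kcal/mol. The class's rule yields 26.2 kcal/mol less 17.5 kcal/mol, that is 8.7 kcal/mol, and leaves 0.5 kcal/mol to the computed 9.2 kcal/mol: inside the class's margin of 0.9 kcal/mol; of the two the class's rule lands nearer.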